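The question is along what path, and over how high a barrier, the reaction `CN(C)[C:7]([O:3][CH2:1][C:4](Br)=[CH2:8])=[S:2]>>CN(C)[C:7](=[O:3])[S:2][CH2:8][C:4](Br)=[CH2:1]` runs.

On the left of the arrow, C7 carries the dimethylamino group and holds S2 by a double bond and O3 by a single bond. O3 is bonded to the methylene carbon C1, and C1 to C4. C4 bears the bromine atom and is joined by a double bond to the methylene end C8. On the right of the arrow, C7 still carries the dimethylamino group, but now O3 is the doubly bonded atom and S2 the singly bonded one. S2 is bonded to C8, C8 to C4, and the double bond at the bromine-bearing C4 now runs to C1.

By the drawing, S2-C8 forms and O3-C1 breaks. Around them, C7-O3 rises to a double bond, S2-C7 drops to a single bond, C1-C4 rises to a double bond and C4-C8 drops to a single bond. The chain S2, C7, O3, C1, C4, C8 links the two atoms of the new bond.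

The step drawn here, read from left to right, is a concerted [3,3] rearrangement of an O-allylic thiono compound to the S-allylic thiolo compound. Along the path the bonds change in one stage.

To follow this step, energies and bond orders are needed. The level is B3LYP-D3(BJ)/def2-SVP in the gas phase and the energies are given in electronic energy, unless something else is named; a barrier is counted from the minimum at the reactant end of the path. By bond order is meant the Wiberg bond order in the IAO basis.

Take S2 and C8, the pair of the new bond, and O3 and C1, the pair of the old one: 3% into the stretch of the path in which the bonds change, the electronic energy at B3LYP-D3(BJ)/def2-SVP in the gas phase stands at 19.3 kcal/mol above the minimum at the reactant end of the path; S2-C8 is 2.76 Å long (bond order 0.07), O3-C1 is 1.47 Å long (0.87).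

Where does the transition state lie? The transition state comes at 40% of the stretch of the path in which the bonds change. There the reacting atoms S2, C7, O3, C1, C4 and C8 form a ring of six atoms, in a chair. How far have the bond changes come by then? Judged by how far the bond changes have come at the transition state, 44% on average (under 40% early, over 60% late), the transition state is central; the per cent of the stretch says where it lies on the way, which is another measure. What do S2-C8 and O3-C1 look like at this point? 40% into the stretch of the path in which the bonds change, the electronic energy at B3LYP-D3(BJ)/def2-SVP in the gas phase stands at 29.6 kcal/mol above the minimum at the reactant end of the path; S2-C8 is 2.47 Å long (bond order 0.38), O3-C1 is 1.83 Å long (0.47).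

How high does the transition state stand? The calculation finds a barrier in electronic energy above the minimum at the reactant end of the path at B3LYP-D3(BJ)/def2-SVP in the gas phase that comes to 29.6 kcal/mol. Beside it stands a barrier in electronic energy above the minimum at the reactant end of the path at ωB97M-V/def2-TZVP//B3LYP-D3(BJ)/def2-SVP in the gas phase that comes to 34.4 kcal/mol.

Turn again to the same four atoms, S2, C8, O3 and C1: 74% into the stretch of the path in which the bonds change, the electronic energy at B3LYP-D3(BJ)/def2-SVP in the gas phase stands at 18.6 kcal/mol above the minimum at the reactant end of the path; S2-C8 is 2.19 Å long (bond order 0.76), O3-C1 is 2.19 Å long (0.11). At 74% of that stretch the path is not yet at its end: the energy there lies 30.4 kcal/mol above the minimum at the product end of the path. The step as a whole comes out with a -11.8 kcal/mol reaction energy in electronic energy between the minima at the two ends of the path at B3LYP-D3(BJ)/def2-SVP in the gas phase.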